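In the cyclopentyl member, `[N-:6]=[N+:3]=[O:2].C[C:7](C)=[CH:5]C1CCCC1>>C[C:7]1(C)[N:6]=[N:3][O:2][C@@H:5]1C1CCCC1`, the carbon C7 carries two methyl groups, and its doubly bonded neighbour C5 carries one hydrogen and the cyclopentyl group. The other molecule, `[N-:6]=[N+:3]=[O:2]`, has the oxygen O2 at one end and the nitrogen N6 at the other, with N3 between them. All seven members share this frame. Two bonds form, O2-C5 and N6-C7, and the reacting atoms make a ring of five atoms at the transition state.

The variation sits on C5, the carbon that takes the oxygen, while C7 keeps its two methyl groups throughout. Three groups reach C5 through a carbon that bears no oxygen and is branched at once: cyclopentyl, cyclobutyl and tert-butyl, as in `C[C:7](C)=[CH:5]C(C)(C)C`. The isobutyl group places a methylene between C5 and its branch. The dimethoxymethyl group in `COC([CH:5]=[C:7](C)C)OC` also reaches C5 through carbon, and that carbon holds two oxygens. In `C[C:7](C)=[CH:5]Oc1ccccc1` and `C[C:7](C)=[CH:5]OC(C)(C)C` an oxygen is bonded directly to C5, bearing a phenyl ring in the phenoxy member and a tert-butyl group in the tert-butoxy member.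

The forecaster reasoned that nitrous oxide was a weak electrophilic dipole, so the barrier should fall as the alkene became richer in electrons. It also reasoned that the barrier should rise as the group on C5 got in the way of the approaching oxygen. The two oxygen-bound groups were expected to have the lowest barriers because their lone pairs would raise the alkene's occupied orbital and stabilize positive character at C5. The tert-butoxy member should lie below the phenoxy member because the phenoxy lone pair would be delocalized into the ring. Among the alkyl groups the forecaster judged that electronic differences would be small. It expected the cyclopentyl member to come before the cyclobutyl member because the cyclopentyl group would be slightly more flexible and a slightly better donor. The isobutyl member should come next because its branch could get in the way and it would donate a little less. The dimethoxymethyl member should lie above that because its two oxygens would withdraw inductively. The forecaster expected the tert-butyl member to have the highest barrier because its three methyl groups would press against the oxygen end of the dipole and the methyl groups on C7.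

Unless the sentence names something else, read every energy as electronic energy at ωB97M-V/def2-TZVP on geometries from B3LYP-D3(BJ)/def2-SVP in the gas phase and every barrier as measured from the separated molecules. Now the sequence of barriers. The blind forecast that the barriers would rise in the order the tert-butoxy member, the phenoxy member, the cyclopentyl member, the cyclobutyl member, the isobutyl member, the dimethoxymethyl member and the tert-butyl member holds as far as the calculation tells them apart: in rising order of the barrier in electronic energy above the separated molecules at ωB97M-V/def2-TZVP//B3LYP-D3(BJ)/def2-SVP in the gas phase: the tert-butoxy member, 25.9 kcal/mol; the phenoxy member, 27.9 kcal/mol, and the cyclobutyl member, 28.0 kcal/mol, and the cyclopentyl member, 28.2 kcal/mol, and the tert-butyl member, 28.4 kcal/mol, and the dimethoxymethyl member, 28.5 kcal/mol, and the isobutyl member, 28.9 kcal/mol, about the same. Across the seven members the calculation arrives at a range of 3.0 kcal/mol between the lowest and the highest value of the barrier in electronic energy above the separated molecules at ωB97M-V/def2-TZVP//B3LYP-D3(BJ)/def2-SVP in the gas phase in the series. Beside it stands a range of 4.1 kcal/mol between the lowest and the highest value of the barrier in electronic energy above the separated molecules at B3LYP-D3(BJ)/def2-SVP in the gas phase in the series.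

Which other quantity changes from member to member? The reaction energy comes up for inspection here. In rising order of the reaction energy in electronic energy between the separate, relaxed molecules of the two sides at ωB97M-V/def2-TZVP//B3LYP-D3(BJ)/def2-SVP in the gas phase: the tert-butoxy member, -18.6 kcal/mol, and the phenoxy member, -18.0 kcal/mol, about the same; the dimethoxymethyl member, -16.0 kcal/mol, and the cyclobutyl member, -15.5 kcal/mol, and the cyclopentyl member, -15.3 kcal/mol, and the tert-butyl member, -15.2 kcal/mol, about the same; the isobutyl member, -13.8 kcal/mol.

The remaining questions concern the transition state itself. The charges are IAO charges and the bond orders are of Wiberg's kind, in the IAO basis, at B3LYP-D3(BJ)/def2-SVP. The transition state is early in all seven members. Take O2-C5. In rising order of the share of its change in bond order that O2-C5 has made at the transition state: the tert-butoxy member, 25%, and the phenoxy member, 27%, about the same; the cyclobutyl member, 34%, and the cyclopentyl member, 34%, and the tert-butyl member, 34%, and the dimethoxymethyl member, 35%, and the isobutyl member, 35%, about the same. For the other new bond, N6-C7 has made 45% of its change in bond order at the transition state of the tert-butoxy member, and N6-C7 has made 44% of its change in bond order at the transition state of the cyclopentyl member. At the transition state of the tert-butoxy member, N6-C7 is further along than O2-C5, and at the transition state of the phenoxy member, N6-C7 is further along than O2-C5.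

The two ends of O2-C5 remain. In rising order of the charge on C5 at the transition state: the dimethoxymethyl member, -0.10 e; the cyclobutyl member, -0.07 e, and the tert-butyl member, -0.07 e, and the cyclopentyl member, -0.06 e, and the isobutyl member, -0.06 e, about the same; the phenoxy member, 0.11 e, and the tert-butoxy member, 0.11 e, about the same. In rising order of the charge on O2 at the transition state: the tert-butoxy member, -0.36 e, and the phenoxy member, -0.35 e, about the same; the cyclobutyl member, -0.31 e, and the cyclopentyl member, -0.31 e, and the tert-butyl member, -0.31 e, and the isobutyl member, -0.30 e, and the dimethoxymethyl member, -0.29 e, about the same.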